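Two bonds have to be made and one has to be broken in `C1CC1[C:1]#[CH:9].C1CO[BH:2]O1>>C1CO[B:2]([C:1](C2CC2)=[CH2:9])O1`: C1-B2 and C9-H2 form, and B2-H2 breaks. C1 carries the three-membered carbon ring, C9 is the terminal carbon of the triple bond, and B2 stands in a five-membered ring between two oxygen atoms, with H2 as its third neighbour. In the product, C1 holds B2 and the three-membered ring, and C9 is a methylene end that has taken up H2. The bond C1-C9 is drawn triple on the left and double on the right. The step drawn here, read from left to right, is a hydroboration of an alkyne by a free monomeric borane, boron and hydrogen adding to one side over four centres.

The saddle point and the minima on both sides were optimised at B3LYP-D3(BJ)/def2-SVP in gas phase; every other level in this text is a single point on those structures. How high is the barrier at the level of the geometry? What value does each single point give? How large is the reaction energy at each level? And by how much does each single point differ from the level of the geometry?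

Unless something else is named, an energy here is an electronic energy at B3LYP-D3(BJ)/def2-SVP in the gas phase and a barrier is counted from the separated molecules. The saddle point of this step, at the level of its geometry, comes with a barrier of 31.3 kcal/mol in electronic energy above the separated molecules at B3LYP-D3(BJ)/def2-SVP in the gas phase. Two of the single points share one basis set and differ in functional. One of them gives a barrier of 38.7 kcal/mol in electronic energy above the separated molecules at B3LYP/6-31G(d)//B3LYP-D3(BJ)/def2-SVP in the gas phase. With the other, the calculation arrives at a barrier of 32.0 kcal/mol in electronic energy above the separated molecules at M06-2X/6-31G(d)//B3LYP-D3(BJ)/def2-SVP in the gas phase. Two further levels share a functional and differ in basis set. The first of this pair yields a barrier of 24.5 kcal/mol in electronic energy above the separated molecules at PBE0-D3(BJ)/def2-SVP//B3LYP-D3(BJ)/def2-SVP in the gas phase. The second of the pair returns a barrier of 29.1 kcal/mol in electronic energy above the separated molecules at PBE0-D3(BJ)/def2-TZVP//B3LYP-D3(BJ)/def2-SVP in the gas phase. The remaining single point, in the basis set of the geometry's own level, carries a barrier of 29.6 kcal/mol in electronic energy above the separated molecules at ωB97X-D/def2-SVP//B3LYP-D3(BJ)/def2-SVP in the gas phase.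

Now the reaction energies, in the same order of levels. The series opens with a reaction energy of -52.0 kcal/mol in electronic energy between the separate, relaxed molecules of the two sides at B3LYP-D3(BJ)/def2-SVP in the gas phase, and next stands a reaction energy of -46.6 kcal/mol in electronic energy between the separate, relaxed molecules of the two sides at B3LYP/6-31G(d)//B3LYP-D3(BJ)/def2-SVP in the gas phase. It continues with a reaction energy of -50.6 kcal/mol in electronic energy between the separate, relaxed molecules of the two sides at M06-2X/6-31G(d)//B3LYP-D3(BJ)/def2-SVP in the gas phase and a reaction energy of -56.3 kcal/mol in electronic energy between the separate, relaxed molecules of the two sides at PBE0-D3(BJ)/def2-SVP//B3LYP-D3(BJ)/def2-SVP in the gas phase. It closes with a reaction energy of -51.5 kcal/mol in electronic energy between the separate, relaxed molecules of the two sides at PBE0-D3(BJ)/def2-TZVP//B3LYP-D3(BJ)/def2-SVP in the gas phase and a reaction energy of -53.5 kcal/mol in electronic energy between the separate, relaxed molecules of the two sides at ωB97X-D/def2-SVP//B3LYP-D3(BJ)/def2-SVP in the gas phase.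

The shifts of the barrier remain, again level by level. For the opening single point, set against B3LYP-D3(BJ)/def2-SVP, B3LYP/6-31G(d)//B3LYP-D3(BJ)/def2-SVP raises the barrier, counted from the separated molecules, by 7.4 kcal/mol; both barriers are in electronic energy in the gas phase. For its partner in that basis set, set against B3LYP-D3(BJ)/def2-SVP, M06-2X/6-31G(d)//B3LYP-D3(BJ)/def2-SVP moves the barrier, counted from the separated molecules, by 0.7 kcal/mol: the two values count as about the same; both barriers are in electronic energy in the gas phase. Turning to the pair that shares a functional, set against B3LYP-D3(BJ)/def2-SVP, PBE0-D3(BJ)/def2-SVP//B3LYP-D3(BJ)/def2-SVP lowers the barrier, counted from the separated molecules, by 6.8 kcal/mol; both barriers are in electronic energy in the gas phase. For the second of that pair, set against B3LYP-D3(BJ)/def2-SVP, PBE0-D3(BJ)/def2-TZVP//B3LYP-D3(BJ)/def2-SVP lowers the barrier, counted from the separated molecules, by 2.2 kcal/mol; both barriers are in electronic energy in the gas phase. For the remaining level, set against B3LYP-D3(BJ)/def2-SVP, ωB97X-D/def2-SVP//B3LYP-D3(BJ)/def2-SVP lowers the barrier, counted from the separated molecules, by 1.7 kcal/mol; both barriers are in electronic energy in the gas phase.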